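How does this open chain with a cyano group turn into a ring, and how much does its barrier depend on the way it is calculated?

Let us start with what is drawn and with what sits on the reacting atoms: `N#C[C:5](/[CH:4]=[CH:3]\[CH:9]=[CH2:1])=[CH2:8]>>N#C[C:5]1=[CH:4][CH:3]=[CH:9][CH2:1][CH2:8]1`. The one substituent is a cyano group, and it stands on C5; every other position along the chain carries hydrogen. As drawn, from left to right, this step is a 6 pi electrocyclic ring closure.

Take the reactant atom by atom. It is an open chain of six carbons, running C8, C5, C4, C3, C9, C1, and three double bonds alternate with single bonds along it: C5-C8, C3-C4 and C1-C9. C8 and C1 are the two ends of the chain, each a methylene end with two hydrogens. C4, C3 and C9 each bear one hydrogen. C5 bears the cyano group and is bonded directly to C8, so the substituent stands next to one of the two atoms that meet. The central double bond, C3-C4, is drawn cis, with C5 and C9 on the same side of it.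

Now the changes. The new bond is C1-C8: it forms between the two methylene ends and closes the chain. C5-C8 drops to a single bond, C3-C4 drops to a single bond, and C1-C9 drops to a single bond. C4-C5 rises to a double bond, and C9-C3 rises to a double bond.

What is new in the product is a six-membered ring of carbons. C1 and C8 are now neighbouring ring methylenes, each still with two hydrogens, and C5 is a ring carbon that keeps its cyano group.

Electronic energies in the gas phase, barriers from the reactant at its lowest located minimum; both levels on geometries from B3LYP-D3(BJ)/def2-SVP. Between B3LYP/def2-SVP and B3LYP-D3(BJ)/def2-SVP this step's barrier moves by -1.5 kcal/mol: from 26.1 kcal/mol to 24.6 kcal/mol. In its class, 171 steps computed alike, the same change comes to -1.5 kcal/mol in the median and to between -3.3 kcal/mol and -1.0 kcal/mol in eight of ten: this step lies inside that span. What to allow for on a next step of this class computed alike: 1.8 kcal/mol around the barrier at B3LYP/def2-SVP with the class's median added, as in eight of ten or more of these steps. For this step the sum is 24.6 kcal/mol and the barrier at B3LYP-D3(BJ)/def2-SVP 24.6 kcal/mol: 0.0 kcal/mol apart, within the allowance.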